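Two bonds have to break in `CC(C)[C:9]1=[C:8](Cl)[CH2:4][C:5](=[O:7])[CH2:6]1>>CC(C)[C:9]([C:8](Cl)=[CH2:4])=[CH2:6].[C-:5]#[O+:7]`, C4-C5 and C6-C5, and both end at the carbonyl carbon C5. No bond forms between atoms that are apart in the reactant: every other change is a change of order among atoms already joined. C4-C8 rises to a double bond, C9-C6 rises to a double bond, C8-C9 drops to a single bond, and C5-O7 rises to a triple bond.

The reactant is a cyclopentenone with a five-membered ring of carbon atoms, running C9, C8, C4, C5, C6 and back to C9. C9 carries the isopropyl group and C8 carries the chlorine, and these two ring atoms share the double bond of the ring. C4 and C6 are methylene groups. Each of them stands between one end of that double bond and the ketone carbon C5, which is bonded to these two methylene carbons and to O7. Cutting C4-C5 and C6-C5 removes C5 and O7 from the ring as one unit, and that unit leaves as carbon monoxide. The remaining four carbons form an open chain, C4, C8, C9, C6, with a methylene group at each end. The double bond that joined C8 and C9 in the ring has given way to two double bonds at the ends of this chain, which makes the organic product a conjugated diene. The chlorine stays on C8 and the isopropyl group stays on C9, and neither of their bonds is on the list of changes. One molecule gives two, and all six bond changes belong to the same step.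

No structure was relaxed in a solvent: each number there rests on single points at the gas-phase geometries and is set against the gas phase; energies are electronic, at B3LYP-D3(BJ)/def2-SVP, the barrier counted from the minimum at the reactant end of the path; 0.5 kcal/mol or less counts as about the same. The calculation finds a barrier of 55.5 kcal/mol in the gas phase for this step. The conductor-like model raises the barrier by 2.1 kcal/mol in acetonitrile and raises it by 1.2 kcal/mol in toluene. SMD raises the barrier by 4.0 kcal/mol in acetonitrile and raises it by 3.3 kcal/mol in toluene. Between the conductor-like model and SMD the barrier differs most for toluene: by 2.1 kcal/mol, SMD's being the higher. Charges are IAO charges. The labelled atoms are, as drawn, the ring carbons C4, C5, C6, C8 and C9 and the carbonyl oxygen O7: C4-C5 and C6-C5 break, C4-C8 and C9-C6 rise to double bonds, C8-C9 drops to a single bond, and C5-O7 rises to a triple bond. At the transition state the labelled atoms bear 0.42 e less charge, signs aside, than at the reactant end of the path. Take 100 steps computed alike whose labelled atoms bear over 0.10 e less charge, signs aside, at the transition state: acetonitrile in the conductor-like model lowers the barrier in 31 of them, leaves it about the same in 38 and raises it in 31; this step is among the 31 with the higher barrier; in SMD acetonitrile raises this step's barrier.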